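The groups at the reacting atoms can be read directly from the drawn structures. In fluoroketene, `O=[C:2]=[CH:9]F`, the central carbon C2 carries the ketene oxygen by a double bond and is joined by a second double bond to the end carbon C9, which bears one fluorine and one hydrogen. The partner is isopropoxyacetaldehyde, `CC(C)OC[CH:8]=[O:6]`. Its formyl carbon C8 carries one hydrogen and a double bond to the carbonyl oxygen O6, and its remaining bond goes to a methylene carbon. That methylene carbon stands beside the formyl group and holds the isopropoxy group through an ether oxygen, two bonds away from C8.

Four atoms take part in the change of bonding: C2 and C9 from the ketene, C8 and O6 from the aldehyde. C9-C8 forms and joins the ketene's end carbon to the formyl carbon, C2-O6 forms and joins the ketene's central carbon to the carbonyl oxygen, C9-C2 drops to a single bond, and C8-O6 drops to a single bond.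

The product, `CC(C)OC[C@@H:8]1[C@H:9](F)[C:2](=O)[O:6]1`, is a lactone whose four-membered ring runs from O6 through C2, C9 and C8 back to O6. Each group can be followed into it. The ketene oxygen stays on C2 as the carbonyl oxygen outside the ring, and C2 is now the carbonyl carbon of the lactone. The fluorine and its hydrogen remain on C9, a ring carbon between C2 and C8. The former formyl hydrogen remains on C8, and the methylene carbon with its isopropoxy group is now a side chain on C8, outside the ring. C8 and C9 are both drawn as stereocentres.

A card of this reaction's class is counted over 30 reactions that we have computed ourselves, each with a path that joins its two ends; each is, as drawn, a [2+2] cycloaddition of a ketene with a carbonyl compound to a beta-lactone; all of them pair a monosubstituted ketene with an aliphatic aldehyde, vary in the group on the ketene's end carbon and in the group on the methylene carbon beside the formyl group, and have a halogen and a group bound through O, N, S or Se as their varied groups. Energies are electronic energies at ωB97M-V/def2-TZVP//B3LYP-D3(BJ)/def2-SVP in the gas phase; a barrier counts from the separated molecules. The card's barriers have a median of 16.5 kcal/mol; eight of ten lie between 10.9 kcal/mol and 19.7 kcal/mol. With each member left out in turn, the median of the others misses its barrier by 3.2 kcal/mol on the mean and comes within two kcal/mol for 40% of them. The card's estimate for this reaction, made without it, comes to 16.7 kcal/mol. Computed for this reaction itself, the barrier is 11.0 kcal/mol. This barrier lies at the lower edge of the span in which eight of ten of the card's barriers lie. The estimate came out 5.7 kcal/mol too high, a miss larger than the card's mean error of 3.2 kcal/mol. At the saddle point, C9-C8 measures 2.22 Å to 2.50 Å in eight of ten of the card's reactions, 2.35 Å by the card's estimate and 2.36 Å in the calculation; C2-O6 measures 1.63 Å to 1.90 Å in eight of ten of the card's reactions, 1.78 Å by the card's estimate and 1.87 Å in the calculation. As judged by how far its bonds have changed, the saddle point is early.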